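Bonds made and broken in `N#Cc1cccc([C@H:3]2[CH:6]=[CH:5][CH2:8][N:2]=[N:7]2)c1>>N#Cc1cccc(/[CH:3]=[CH:6]\[CH:5]=[CH2:8])c1.[N:2]#[N:7]`: C3-N7 and C8-N2 break, and no pair of atoms that starts unbonded ends up bonded. Everything else is a change of order between atoms already joined. C3-C6 rises to a double bond. C5-C8 rises to a double bond. C6-C5 drops to a single bond. N2-N7 is drawn as a double bond in the reactant and as the triple bond of the nitrogen molecule on the product side.

Now the reactant as drawn, for later me. It is a six-membered ring, walked round as C3, C6, C5, C8, N2, N7, with its double bonds at C6-C5 and N2-N7. The two nitrogens are neighbours, and each is tied to a saturated carbon: N7 to C3, N2 to C8. C3 carries one hydrogen and the aryl group, a phenyl ring with a cyano group meta to the point of attachment. C8 is a methylene carbon with two hydrogens. C3 is the one stereocentre drawn; in the diene it is a doubly bonded carbon, so that stereocentre is gone.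

Follow the atoms. With C3-N7 and C8-N2 broken, N2 and N7 leave the ring as one unit, and the four carbons C3, C6, C5, C8 remain as an open chain. The aryl group stays on C3, and the chain ends at C8 in a terminal methylene. Across the double bond at C3-C6, the aryl group and C5 are drawn cis. No hydrogen moves: C3, C6 and C5 hold one each and C8 holds two on both sides of the arrow. The cyano group and the phenyl ring carry through unchanged as drawn. One molecule gives two, the aryl diene and the nitrogen molecule. How high is the pass between these two ends?

Each number in a solvent rests on single points at the gas-phase geometries, in electronic energy at B3LYP-D3(BJ)/def2-SVP, and is set against the gas phase; the barrier is counted from the minimum at the reactant end of the path; up to 0.5 kcal/mol counts as about the same. The calculation finds for this step a barrier of 8.6 kcal/mol in the gas phase. For acetonitrile, the conductor-like model raises the barrier by 2.2 kcal/mol; SMD raises it by 2.8 kcal/mol. For toluene, the conductor-like model raises the barrier by 1.2 kcal/mol; SMD raises it by 1.5 kcal/mol. Of the two solvents in the conductor-like model, acetonitrile gives the higher barrier, by 1.0 kcal/mol. Charges are IAO charges. The labelled atoms are, as drawn, the ring atoms C3, C6, C5, C8, N2 and N7: C3-N7 and C8-N2 break, C3-C6 and C5-C8 rise to double bonds, C6-C5 drops to a single bond, and N2-N7 ends as a triple bond. At the transition state the labelled atoms bear about as much charge, signs aside, as at the reactant end of the path. Take 100 steps computed alike whose labelled atoms bear about as much charge, signs aside, at the transition state: acetonitrile in the conductor-like model lowers the barrier in 51 of them, leaves it about the same in 33 and raises it in 16; this step is among the 16 with the higher barrier; in SMD acetonitrile raises this step's barrier.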